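A: `C[c:5]1[n:7][c:10](O)[nH][c:3]1N>>C[C:5]1=[N:7][C:10]2(O)N[C:3]12N` is the first reaction, `C[C@@H]1[C@@H]2C[C@:4]2([OH:9])[CH2:2]1>>CC([C@@H]1C[C:4]1=[O:9])[CH3:2]` the second reaction.
B: When each barrier is carried from electronic energy through to free energy, do the two stay in the same order and at the same distance from each other?
A: Let us read the drawings before any energy. We start with the first reaction. Its reactant `C[c:5]1[n:7][c:10](O)[nH][c:3]1N` is one ring of five atoms, three carbons and two nitrogens, drawn with delocalised ring bonds.
B: Which groups sit where?
A: C5 bears a methyl group, C10 a hydroxyl group and C3 an amino group. N7 is the bare ring nitrogen between C5 and C10. The other ring nitrogen carries a hydrogen and links C10 to C3; it has no label.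
B: And what changes?
A: C10 and C3 are not bonded in the reactant; both are bonded to the nitrogen that carries the hydrogen. C10-C3 forms, and it is the one new bond here. No bond breaks. Around it, C3-C5 drops to a single bond, C5-N7 rises to a double bond, and C10-N7 drops to a single bond.
B: So the product is bicyclic?
A: Yes. In `C[C:5]1=[N:7][C:10]2(O)N[C:3]12N` the new bond divides the old ring in two. One part is a ring of three atoms: C10, C3 and the nitrogen with its hydrogen. The other is a ring of four atoms: C5, N7, C10 and C3. C10 and C3 are the shared atoms, each now with four single bonds. The methyl, hydroxyl and amino groups all come through unchanged on their carbons.
B: Now the second reaction.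
A: Its reactant `C[C@@H]1[C@@H]2C[C@:4]2([OH:9])[CH2:2]1` is a bicyclic alcohol with carbon rings alone: a ring of four carbons fused to a ring of three carbons. C4 is one of the two shared carbons and bears the hydroxyl group, O9 with H9. C2 is a methylene group in the four-membered ring, bonded to C4 on one side and to the carbon with the methyl group on the other.
B: Which bonds go?
A: C2-C4 breaks, and with it the four-membered ring opens. O9-H9 breaks and C2-H9 forms: the hydroxyl hydrogen ends on carbon. C4-O9 rises to a double bond. The reacting atoms C2, C4, O9 and H9 form a ring of four atoms at the transition state.
B: What is there at the end?
A: `CC([C@@H]1C[C:4]1=[O:9])[CH3:2]`: the three-membered ring remains, C4 is now a carbonyl carbon within it, and C2 has become a methyl group. With the methyl group already there it makes an isopropyl group on the ring carbon next to C4.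
B: Where are the two alike, read off the drawings?
A: Both concern the same kind of skeleton, five ring atoms arranged as a three-membered ring fused to a four-membered ring, with a hydroxyl group on a shared atom. The first reaction builds that skeleton from a single ring; the second reaction starts from it and opens the four-membered part.
B: And where are they unlike?
A: In several ways. The first reaction has two nitrogens in the skeleton and an amino group; the second has carbon alone in its rings. The first makes a ring bond and breaks none; the second breaks a ring bond and moves a hydrogen from oxygen to carbon. The first ends with a carbon-nitrogen double bond, the second with a carbonyl group. In terms of hydrogen and of molecule count, one or more of the bonds that form or break in the second reaction end at a hydrogen atom, in the first reaction none does; both start from one molecule and end as one.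
B: Then the energies. What is the convention?
A: The level is ωB97M-V/def2-TZVP on geometries from B3LYP-D3(BJ)/def2-SVP in the gas phase throughout; each barrier is counted from the minimum at the reactant end of the path. Zero-point and thermal terms come from the frequencies at B3LYP-D3(BJ)/def2-SVP, at 298.15 K.
B: How high is each barrier in the five kinds of energy?
A: For the first reaction, in kcal/mol: 85.0 in electronic energy, 82.6 with zero-point energy, 82.6 as an enthalpy, 82.3 as a free energy (harmonic, 1 atm), 82.6 as a free energy (low modes after Grimme, 1 M). For the second reaction, in kcal/mol: 80.6 in electronic energy, 76.0 with zero-point energy, 76.0 as an enthalpy, 76.0 as a free energy (harmonic, 1 atm), 76.0 as a free energy (low modes after Grimme, 1 M).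
B: What does the zero-point energy do to each?
A: In the calculation, adding zero-point energy moves the second reaction's barrier by -4.6 kcal/mol and the first reaction's by -2.4 kcal/mol: the second reaction's step is the lower by 2.2 kcal/mol.
B: And the step from enthalpy to free energy?
A: Going from enthalpy to free energy (harmonic, 1 atm) moves the first reaction's barrier by -0.3 kcal/mol and the second's by 0.0 kcal/mol: about the same step in both.
B: How do these two zero-point steps stand among other computed reactions of their kinds?
A: Among the 4,051 computed reactions from one molecule with no hydrogen among the atoms whose bonds form or break the zero-point step has a median of -1.8 kcal/mol and its first and last tenth at -3.3 kcal/mol and -0.8 kcal/mol: the first reaction's, -2.4 kcal/mol, lies between these two tenths. The second reaction's zero-point step, -4.6 kcal/mol, lies between the first and the last tenth of the 2,900 computed reactions from one molecule with a hydrogen among the atoms whose bonds form or break: median -3.7 kcal/mol, first and last tenth -5.5 kcal/mol and -2.6 kcal/mol.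
B: The last kind of energy also changes the standard state. What does that do?
A: A move of the standard state from 1 atm to 1 M changes neither free-energy barrier: one species goes in and one saddle point comes out in each reaction.
B: Back to the opening question: what of the order and the distance?
A: The computed answer is that the first reaction's barrier is the higher in both: by 4.4 kcal/mol in electronic energy and by 6.6 kcal/mol in free energy (low modes after Grimme, 1 M), a gap wider by 2.2 kcal/mol.
B: How often does the zero-point step go this way among pairs of this kind?
A: The zero-point step is the lower where a hydrogen is among the atoms whose bonds form or break, as in 81 of 100 pairs of this kind.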